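`C[C:2](=O)[CH2:4]/[C:7](C)=[CH:1]\N`

We start with the ring of four atoms in which the bonds change: C2, C4, C7 and C1. Here is the reaction as we draw it on the board: `C[C:2](=O)[CH2:4]/[C:7](C)=[CH:1]\N>>C[C:2](=O)[CH:1](N)[C:7](C)=[CH2:4]`. Let us read the left side atom by atom. C2 is the carbonyl carbon; it carries a methyl group and a doubly bonded oxygen, and it is bonded to the methylene carbon C4. C4 is bonded to C7, which carries a second methyl group. C7 is joined by a double bond to C1, and C1 carries the amino group and one hydrogen. Now the right side. C2 keeps its methyl group and its oxygen, and its third partner is now C1. C1 keeps the amino group and its hydrogen. C7 keeps its methyl group, and C4 is a methylene end. C2-C1 forms and C4-C2 breaks. C4-C7 rises to a double bond, and C7-C1 drops to a single bond. So the carbonyl carbon C2 moves from one end of the three-carbon unit C4, C7, C1 to the other end, and the double bond moves the opposite way.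

We fix two conventions for the numbers on the board. What follows is electronic energy at B3LYP-D3(BJ)/def2-SVP in the gas phase wherever nothing else is named, with each barrier counted from the minimum at the reactant end of the path. Bond orders are Wiberg bond orders in the IAO basis.

Our eyes go to C2-C1 and C4-C2, the two bonds of the ring that form and break. 3% into the stretch of the path in which the bonds change, the electronic energy at B3LYP-D3(BJ)/def2-SVP in the gas phase stands at 23.7 kcal/mol above the minimum at the reactant end of the path; C2-C1 is 2.50 Å long (bond order 0.06), C4-C2 is 1.63 Å long (0.91).

How high does the path take the ring of C2, C4, C7 and C1? The calculation gives a 66.8 kcal/mol barrier in electronic energy above the minimum at the reactant end of the path at B3LYP-D3(BJ)/def2-SVP in the gas phase. Beside it stands a 68.9 kcal/mol barrier in electronic energy above the minimum at the reactant end of the path at ωB97M-V/def2-TZVP//B3LYP-D3(BJ)/def2-SVP in the gas phase.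

Where does the transition state lie along the path? The transition state comes at 46% of the stretch of the path in which the bonds change, and judged by how far the bond changes have come, the transition state is central.

Do C4-C2 and C2-C1 change together or one after the other? Along the path C4-C2 changes before C2-C1. C4-C2 is half changed at 39% of the stretch of the path in which the bonds change, and C2-C1 is half changed at 56% of that stretch. The path has a single stage.

We look again at C2-C1 and C4-C2. 73% into the stretch of the path in which the bonds change, the electronic energy at B3LYP-D3(BJ)/def2-SVP in the gas phase stands at 47.5 kcal/mol above the minimum at the reactant end of the path; C2-C1 is 1.86 Å long (bond order 0.68), C4-C2 is 2.43 Å long (0.13).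

At 73% of that stretch the path is not yet at its end: the energy there lies 38.1 kcal/mol above the minimum at the product end of the path. We close with a reaction energy in electronic energy between the minima at the two ends of the path at B3LYP-D3(BJ)/def2-SVP in the gas phase that comes to 9.4 kcal/mol.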